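`C[C:7]1=[C:4](F)[CH2:3][S:1](=O)(=O)[CH2:6]1>>C[C:7]([C:4](F)=[CH2:3])=[CH2:6].O=[S:1]=O`

`CC(C)[C:4]1=[C:7](C)[CH2:6][S:1](=O)(=O)[CH2:3]1>>CC(C)[C:4]([C:7](C)=[CH2:6])=[CH2:3].O=[S:1]=O`

The pair shown is made of two reactions of a single class: from left to right as drawn, a cheletropic loss of sulfur dioxide from a 3-sulfolene to a diene each time.

The single change between the two structures is the group on C4: a fluorine atom in the fluoro member, and an isopropyl group, bonded through its central carbon, in the isopropyl member. On the left-hand side of each reaction stands one molecule, a five-membered ring of S1, C3, C4, C7 and C6. S1 carries two oxygen atoms and is bonded to the methylene carbons C3 and C6, while C4 and C7 are joined by the ring's double bond. The right-hand side holds two molecules: sulfur dioxide, which contains S1, and an open-chain diene whose carbon backbone runs C3, C4, C7, C6. In both members the C3-S1 and C6-S1 bonds break, so S1 has no bond to carbon on the right-hand side. C3-C4 rises to a double bond, C7-C6 rises to a double bond, and C4-C7 drops to a single bond. The changed group sits on C4 on each side, an atom at which two of these carbon-carbon bonds meet. On the left-hand side, C3 lies between C4 and S1. On the right-hand side, C4 is an inner carbon of the diene.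

The four reaction energies are computed at B3LYP-D3(BJ)/def2-SVP for the gas phase; right-hand side less left-hand side, taken between the separate, relaxed molecules of the two sides: that is either member's reaction energy; two reaction energies within 1.0 kcal/mol of each other are too close to call; otherwise the more negative one is named as the lower; reactants and products keep the structures optimised at B3LYP-D3(BJ)/def2-SVP, where their harmonic frequencies are computed as well; in the free energies the temperature is 298.15 K and each molecule is an ideal gas at 1 atm; where one molecule becomes two, vibration is traded for the free motion of a further molecule, and the entropy so gained puts the reaction energy in free energy below the electronic one.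

In electronic energy the fluoro member shows a reaction energy of 5.1 kcal/mol, the isopropyl member one of 12.6 kcal/mol, so that the fluoro member lies 7.5 kcal/mol lower.

The fluoro member's reaction energy in free energy amounts to -10.8 kcal/mol, the isopropyl member's to -3.1 kcal/mol; the difference comes to 7.7 kcal/mol, and the lower value belongs to the fluoro member.

The difference, the isopropyl member's reaction energy less the fluoro member's, is what a formal exchange would cost or give: the isopropyl member's reaction forwards together with the fluoro member's backwards.

The shifts from electronic energy to free energy are -15.9 kcal/mol (the fluoro member) and -15.7 kcal/mol (the isopropyl member); the difference between the two changes by 0.2 kcal/mol, from +7.5 kcal/mol to +7.7 kcal/mol.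

In this class, where 365 pairs of 285 reactions are counted, signs aside, the median is 16.4 kcal/mol for a reaction energy's shift and 0.4 kcal/mol for a difference's change, and 0.8 kcal/mol bounds the change in eight pairs out of ten; 269 pairs can be ranked in electronic energy, and in free energy the ranking is unchanged in 248, reversed in none and lost, as too close, in 21; this pair is part of that count.

Looking ahead to the next pair of this class, the difference in electronic energy is kept as the estimate in free energy, with 0.8 kcal/mol either way covering eight cases out of ten; the lower member stays the lower in 248 of 269 pairs that can be ranked; the 0.4 kcal/mol of a difference compares with 16.4 kcal/mol for a reaction energy on its own: at least double; the counts compare one setting with the other and give no verdict on the harmonic treatment.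

Held against that rule, this pair's difference changes by 0.2 kcal/mol, within the rule's 0.8 kcal/mol; the fluoro member stays the lower member, in electronic energy and in free energy.

How often such an estimate holds was counted on some computed cases of the class; for further cases it may hold less often.

B3LYP-D3(BJ)/def2-SVP puts the electronic reaction energies too low: on the same geometries ωB97M-V/def2-TZVP gives +15.1 kcal/mol for the fluoro member and +21.1 kcal/mol for the isopropyl member. In free energy that makes +5.4 kcal/mol for the isopropyl member, which is uphill, not downhill.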